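`O=[C:2]=[CH2:8].COC[C:3]#[CH:9]`

A carbonyl oxygen on C2, two hydrogens on C8, a methoxymethyl group on C3 and one hydrogen on C9 are what the four reacting carbons carry in the reaction as drawn: `O=[C:2]=[CH2:8].COC[C:3]#[CH:9]>>COC[C:3]1=[CH:9][C:2](=O)[CH2:8]1`. As drawn, from left to right, this step is a [2+2] cycloaddition of a ketene with an alkyne to a cyclobutenone. The ketene, `O=[C:2]=[CH2:8]`, is a chain of three heavy atoms, the oxygen, C2 and C8, and C2 is doubly bonded to each of its two neighbours. C2 carries neither a hydrogen nor a carbon substituent, and C8 is a methylene end. The alkyne, `COC[C:3]#[CH:9]`, has its triple bond between C3 and C9. C9 is the terminal carbon. C3 is the internal carbon, and its substituent begins with a methylene group that links on to an ether oxygen, which in turn carries a methyl group. That ether oxygen stands one carbon away from C3, and none of the bonds of the methoxymethyl group changes in this step. Two bonds form. C8-C3 forms between the methylene end of the ketene and the internal carbon of the alkyne. C2-C9 forms between the central carbon of the ketene and the terminal carbon of the alkyne. C8-C2 drops to a single bond, and C9-C3 drops to a double bond. The carbon-oxygen double bond stands on both sides of the arrow. The product, `COC[C:3]1=[CH:9][C:2](=O)[CH2:8]1`, holds a new four-membered carbon ring. In that ring C2 bears the ketone oxygen, C8 two hydrogens, C3 the methoxymethyl group and C9 one hydrogen. On geometries from B3LYP-D3(BJ)/def2-SVP throughout: electronic energies in the gas phase, with barriers from the separated molecules. From B3LYP/def2-SVP to B3LYP-D3(BJ)/def2-SVP this step's barrier goes from 27.3 kcal/mol to 22.1 kcal/mol: by -5.2 kcal/mol. For that change the class's median is -6.5 kcal/mol over 51 steps computed alike; eight of ten lie between -8.1 kcal/mol and -4.7 kcal/mol; this step lies inside that span. What to allow for on a next step of this class computed alike: 1.8 kcal/mol around the barrier at B3LYP/def2-SVP with the class's median added, as in eight of ten or more of these steps. For this step too the sum came within the allowance: 20.8 kcal/mol, 1.3 kcal/mol from its barrier at B3LYP-D3(BJ)/def2-SVP; with nothing added the two barriers lie 5.2 kcal/mol apart; this step is itself among the 51 steps counted.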